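Take only what the drawing allows: `FC(F)(F)/[CH:6]=[CH:8]/[CH:3]=[CH2:9].Fc1cc(F)cc(C[CH:7]=[O:1])c1>>Fc1cc(F)cc(C[C@H:7]2[C@@H:6](C(F)(F)F)[CH:8]=[CH:3][CH2:9][O:1]2)c1`. The diene `[CH2:9]=[CH:3]/[CH:8]=[CH:6]/C(F)(F)F` carries a trifluoromethyl group on C6 and has a methylene end at C9. The aldehyde `[O:1]=[CH:7]Cc1cc(F)cc(F)c1` has its carbonyl at C7 and O1, and C7 bears a methylene carbon that holds a 3,5-difluorophenyl ring. The second reaction, `FC(F)(F)/[CH:6]=[CH:8]/[CH:3]=[CH2:9].FC[CH:7]=[O:1]>>FC[C@H:7]1[C@@H:6](C(F)(F)F)[CH:8]=[CH:3][CH2:9][O:1]1`, keeps that diene and has a fluorine in place of the ring. The varied group stands on the carbon attached to C7, an atom that gains a bond. Two bonds form, C6-C7 and C9-O1, and the product ring holds six atoms: O1, C7, C6, C8, C3 and C9. C8-C3 rises to a double bond. C7-O1 drops to a single bond, C6-C8 drops to a single bond and C3-C9 drops to a single bond.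

What should a group in that place do to the barrier? The forecaster reasoned that a fluorine on the carbon next to C7 would pull electron density strongly through the bonds and make C7 a better partner for C6. It reasoned that the difluorophenyl ring would withdraw more weakly through the same carbon. The forecaster thought that this ring would get in the way in the endo arrangement, and that attraction to the diene would offset this only in part. The forecaster concluded that the fluoro member would have the lower barrier. It reasoned that both effects would pass through one saturated carbon, and it guessed a definite gap on that ground.

What follows is electronic energy at ωB97M-V/def2-TZVP on geometries from B3LYP-D3(BJ)/def2-SVP in the gas phase, with each barrier counted from the separated molecules, wherever nothing else is named. On the direction of the effect, the blind forecast that the fluoro member would have the lower barrier does not hold: the barrier in electronic energy above the separated molecules at ωB97M-V/def2-TZVP//B3LYP-D3(BJ)/def2-SVP in the gas phase for the fluoro member, 23.6 kcal/mol, is higher than that for the 3,5-difluorophenyl member, 22.2 kcal/mol. The blind forecast of 1.5 kcal/mol for the gap by which the fluoro member would lie below the other, both barriers taken in electronic energy above the separated molecules at ωB97M-V/def2-TZVP//B3LYP-D3(BJ)/def2-SVP in the gas phase, came out 2.9 kcal/mol too large. Set side by side in the calculation, the barrier in electronic energy above the separated molecules at ωB97M-V/def2-TZVP//B3LYP-D3(BJ)/def2-SVP in the gas phase of the fluoro member lies 1.4 kcal/mol above that of the 3,5-difluorophenyl member.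

A barrier is one number. What has to be known next is how each transition state is built. The bond to ask about is C6-C7, beside the varied group, and then C9-O1. By bond order is meant the Wiberg bond order in the IAO basis, at B3LYP-D3(BJ)/def2-SVP. On these two bonds and on how evenly they change, the two members are about the same in the C6-C7 distance, the C9-O1 distance, the mean share of their change in bond order that the two forming bonds have made and the synchronicity, all at the transition state. Where on the path does the saddle point stand? The transition state is central in both members.

And where does the step end? The 3,5-difluorophenyl member comes to a reaction energy of -27.4 kcal/mol in electronic energy between the separate, relaxed molecules of the two sides at ωB97M-V/def2-TZVP//B3LYP-D3(BJ)/def2-SVP in the gas phase for the 3,5-difluorophenyl member. The fluoro member comes to a reaction energy of -28.4 kcal/mol in electronic energy between the separate, relaxed molecules of the two sides at ωB97M-V/def2-TZVP//B3LYP-D3(BJ)/def2-SVP in the gas phase for the fluoro member.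

One doubt remains: how far does the effect on the barrier hang on the level of the energy? The barrier in electronic energy above the separated molecules at B3LYP-D3(BJ)/def2-SVP in the gas phase for the 3,5-difluorophenyl member, 14.8 kcal/mol, is lower than that for the fluoro member, 16.5 kcal/mol.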